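Which bonds have to be made, and which given up, in `COC/[C:9](C)=[S+:6]/[O-:7].C[C:1]#[C:3]Br>>COC[C@:9]1(C)[S:6][O:7][C:3](Br)=[C:1]1C`? Two bonds form: C9-C1 and O7-C3. None breaks outright. C9-S6 drops to a single bond, and C1-C3 drops to a double bond. S6-O7 is drawn single on both sides.

What does each partner bring? The sulfur partner, `COC/[C:9](C)=[S+:6]/[O-:7]`, holds a carbon-sulfur double bond with C9 at one end. S6 bears a formal plus charge, and O7, bonded to S6 alone, bears a formal minus charge. C9 carries a methyl group and a methoxymethyl group. The other partner, `C[C:1]#[C:3]Br`, is a bromoalkyne: C1 carries a methyl group, C3 carries the bromine, and a triple bond joins the two carbons.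

Which end meets which? C9, S6 and O7 make a chain of three atoms, and C1 and C3 make a link of two. As drawn, C9 bonds to C1 and O7 bonds to C3. The bromine therefore stands on the carbon that ends up bonded to oxygen, and the methyl-bearing carbon ends up bonded to C9.

What does the product look like? In `COC[C@:9]1(C)[S:6][O:7][C:3](Br)=[C:1]1C` a five-membered ring runs through C9, S6, O7, C3 and C1 and back to C9. Sulfur and oxygen are bonded to each other in this ring, and C3 and C1 share its one double bond. Neither S6 nor O7 bears a formal charge as drawn. C9 has four different substituents, namely the methyl group, the methoxymethyl group, S6 and C1, and the product is drawn with one configuration at that centre.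

Which atoms meet at the saddle point? C9, S6, O7, C3 and C1: the reacting atoms form a ring of five atoms there.

Energies are electronic, at B3LYP-D3(BJ)/def2-SVP; the barrier is counted from the complex of the two partners; each number in a solvent rests on single points at the gas-phase geometries and is set against the gas phase; 0.5 kcal/mol or less counts as about the same.

For this step the calculation finds a barrier of 22.1 kcal/mol in the gas phase.

Acetonitrile raises the barrier by 1.9 kcal/mol in the conductor-like model and raises it by 1.1 kcal/mol in SMD.

Toluene raises the barrier by 1.0 kcal/mol in the conductor-like model and raises it by 0.6 kcal/mol in SMD.

Of the two solvents in the conductor-like model, acetonitrile gives the higher barrier, by 0.9 kcal/mol.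

Charges are IAO charges.

The labelled atoms are C9, S6 and O7 of the sulfur partner and C1 and C3 of the bromoalkyne; at them C9-C1 and O7-C3 form, C9-S6 drops to a single bond and C1-C3 drops to a double bond.

The labelled atoms bear 0.41 e less charge, whatever its sign, at the transition state than at the reactant end of the path.

In every 100 steps computed alike whose labelled atoms bear over 0.10 e less charge, signs aside, at the transition state, acetonitrile in the conductor-like model lowers the barrier in 30, raises it in 35 and leaves it about the same in 35: this step belongs to the 35 with the higher barrier; in SMD acetonitrile raises this step's barrier. A basis as small as def2-SVP describes oxidised sulfur poorly. This step's gas-phase barrier is better taken from ωB97M-V/def2-TZVP, which on the same geometries gives 30.1 kcal/mol.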